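Look at the drawing with me: `CC(C)c1cccc[c:9]1[O:5][C:7](C)=[S:3]>>CC(C)c1cccc[c:9]1[S:3][C:7](C)=[O:5]`. On the left, C9 is a carbon of a benzene ring and carries O5, and the ring carbon next to C9 bears an isopropyl group. O5 links the ring to C7, and C7 carries a methyl group and a double bond to S3. On the right, you find S3 on C9, while C7 has its methyl group and a double bond to O5. As drawn, from left to right, this step is a 1,3 shift of an aryl group from oxygen to sulfur in O-aryl thiono compounds.

What has to change? You can read that off directly: C9-S3 forms and C9-O5 breaks. O5-C7 rises to a double bond, and C7-S3 drops to a single bond. In the reactant, S3 is reached from C9 only through O5 and C7.

So what does the transition state look like? Follow the lengths along the path. The optimised structures have C9-O5 measuring 1.40 Å at the reactant end of the path, and then C9-S3 at 2.34 Å and C9-O5 at 1.91 Å at the transition state. The finished bond has C9-S3 measuring 1.79 Å at the product end of the path.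

Lengths are one measure, and now we need a second: the bond orders are of Wiberg's kind, in the IAO basis and the charges are IAO charges, at B3LYP-D3(BJ)/def2-SVP. How far has each bond come? C9-S3 stands at 50% of its change in bond order at the transition state, and C9-O5 stands at 57% of its change in bond order. And how do the two bonds around C7 stand at this point? You see an O5-C7 bond order of 1.49 beside a C7-S3 bond order of 1.38. How evenly is the work shared? The step has a synchronicity of 0.94 at the transition state, and the two forming and breaking bonds have made 54% of their change in bond order on average at the transition state.

What about the charge on the two atoms trading places at C9? The calculation has -0.28 e on O5 at the reactant end of the path and -0.37 e on O5 at the transition state. For the sulfur it has -0.15 e on S3 at the reactant end of the path and -0.06 e on S3 at the transition state.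

Where does this structure lie between reactant and product? The saddle point is central, and the path runs in one stage.

Now you can ask about energy. For what comes next, unless something else is named, barriers are counted from the minimum at the reactant end of the path and given in electronic energy, in the gas phase, at ωB97M-V/def2-TZVP//B3LYP-D3(BJ)/def2-SVP. How high is the climb? The calculation gives a barrier that comes to 44.3 kcal/mol in electronic energy above the minimum at the reactant end of the path at ωB97M-V/def2-TZVP//B3LYP-D3(BJ)/def2-SVP in the gas phase. And where does the step end? It ends with a reaction energy of -11.3 kcal/mol in electronic energy between the minima at the two ends of the path at ωB97M-V/def2-TZVP//B3LYP-D3(BJ)/def2-SVP in the gas phase.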